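What could the forecaster see, and what was hidden? It had the drawn reaction `O=C[C@H]1[N:4]([CH3:5])[CH2:3]1>>O=C[C@H]1[N+:4]([CH2-:5])=[CH:3]1.[H][H]`, the list of bonds that change, and the method to be used. It had no energy, no length and no bond order.

What do the structures alone say? The reactant `[CH3:5][N:4]1[CH2:3][C@H]1C=O` is a three-membered ring of one nitrogen and two carbons. N4 carries a methyl group, whose carbon is C5, and the ring carbon beside C3 carries an aldehyde group. C5-H5 breaks and C3-H3 breaks, and the new bond H5-H3 forms, so dihydrogen `[H][H]` leaves. What stays is `[CH2-:5][N+:4]1=[CH:3][C@H]1C=O`, drawn with a positive formal charge on N4, a negative one on C5 and a double bond from N4 to C3 inside the small ring. The reacting atoms C3, N4, C5, H5 and H3 close a ring of five atoms at the transition state.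

How did the forecaster go on from there? The forecaster reasoned that two strong bonds to hydrogen would be given up for only one new bond and a dipolar product. It expected that product to lie very high in energy, with its new double bond forced into the small ring. The forecaster concluded that the barrier should be very high, close to the energy of the products plus a small extra cost. The forecaster inferred that the transition state should look like the products, with both bonds to hydrogen considerably stretched. It expected C5-H5 to be the somewhat longer of the two, since the forecaster thought that the carbanion left on C5 would have no stabilisation (a mistake, as the positive N4 and its double bond to C3 stabilise it), whereas C3 should become iminium-like.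

What has to be known first is the geometry of the saddle point. The calculation gives a single imaginary frequency of 763i cm-1 and lengths of 0.90 Å for H5-H3 and 1.86 Å for C5-H5 and 1.72 Å for C3-H3 at the transition state. Where did the two breaking bonds start? The calculation puts C5-H5 measuring 1.11 Å at the reactant end of the path and C3-H3 measuring 1.10 Å. For the two stretched bonds side by side, C3-H3 at the transition state, 1.72 Å, is shorter than C5-H5, 1.86 Å.

Lengths alone leave open how far the bonding has changed. A convention is needed here: by bond order is meant the Wiberg bond order in the IAO basis, by charge the IAO charge, at B3LYP-D3(BJ)/def2-SVP. On that scale the calculation finds that on average the three forming and breaking bonds stand at 70% of their change in bond order at the transition state. For the two bonds to carbon, the bond order of C5-H5 at the transition state, 0.26, and that of C3-H3, 0.30, are about the same. And the course of the path? Along the path the bonds change in one stage.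

Now the energies, which need their own convention: the level is ωB97M-V/def2-TZVP//B3LYP-D3(BJ)/def2-SVP in the gas phase and the energies are given in electronic energy, unless something else is named; a barrier is counted from the minimum at the reactant end of the path. How high is the climb? The calculation gives a barrier of 90.0 kcal/mol in electronic energy above the minimum at the reactant end of the path at ωB97M-V/def2-TZVP//B3LYP-D3(BJ)/def2-SVP in the gas phase. How high do the products lie? It gives a reaction energy of 74.9 kcal/mol in electronic energy between the minima at the two ends of the path at ωB97M-V/def2-TZVP//B3LYP-D3(BJ)/def2-SVP in the gas phase. Does the height depend on the functional? The same saddle point gives a barrier in electronic energy above the minimum at the reactant end of the path in the gas phase of 82.0 kcal/mol at B3LYP-D3(BJ)/def2-SVP, 90.1 kcal/mol at M06-2X/def2-TZVP and 90.0 kcal/mol at ωB97M-V/def2-TZVP.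

That leaves the guesses, one at a time. On the height: the blind forecast of 95.0 kcal/mol for the barrier in electronic energy above the minimum at the reactant end of the path at ωB97M-V/def2-TZVP//B3LYP-D3(BJ)/def2-SVP in the gas phase came out 5.0 kcal/mol too high. On the place of the saddle point along the path: the blind forecast that the transition state would be late holds: the transition state is late. On the methyl side: the blind forecast of 1.62 Å for C5-H5 at the transition state came out 0.24 Å too short. On the ring side: the forecast of 1.55 Å for C3-H3 came out 0.17 Å too short.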